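Look at the two molecules with me, and start with what hangs on the reacting atoms. The first partner is `CC(=O)/[CH:4]=[N+:8](/C)[O-:1]`. Its carbon C4 carries an acetyl group and one hydrogen, and it is drawn with a double bond to N8. N8 holds a methyl group and a formal positive charge, and next to it sits O1 with a formal negative charge. The second partner is `FC(F)(F)[CH:2]=[CH2:6]`. Here C2 bears the trifluoromethyl group, while C6 is a plain methylene end.

What does the product tell you? It is `CC(=O)[C@@H:4]1[N:8](C)[O:1][CH2:6][C@@H:2]1C(F)(F)F`, a saturated ring of five atoms as drawn, made up of C4, N8, O1, C6 and C2. Two bonds form: C4-C2 is a new bond, and O1-C6 is a new bond. C4-N8 drops to a single bond, and C2-C6 drops to a single bond as well. The acetyl group on C4 and the trifluoromethyl group on C2 end up on neighbouring ring carbons. The whole change is written as `CC(=O)/[CH:4]=[N+:8](/C)[O-:1].FC(F)(F)[CH:2]=[CH2:6]>>CC(=O)[C@@H:4]1[N:8](C)[O:1][CH2:6][C@@H:2]1C(F)(F)F`. The calculation follows the exo arrangement, with the acetyl carbonyl s-trans to the C4-N8 double bond and the reacting atoms in a ring of five atoms at the transition state.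

That leaves you with questions which the drawings alone leave open. Does the path run through an intermediate? Where on the path does the transition state lie? How high is the barrier? How long are the two new bonds at the points we visit?

Two conventions come ahead of any number. On energies, what follows is electronic energy at B3LYP-D3(BJ)/def2-SVP in the gas phase wherever nothing else is named, with each barrier counted from the complex of the two partners. On the bonding, the charges are IAO charges and the bond orders are of Wiberg's kind, in the IAO basis.

Now the shape of the route. According to the calculation, the path runs in one stage.

Let us walk along it from the reactant end. Stop in the middle of the stretch and look at the two gaps that have to close, the one between C4 and C2 and the one between O1 and C6. There, 50% into the stretch of the path in which the bonds change, the electronic energy at B3LYP-D3(BJ)/def2-SVP in the gas phase stands at 16.4 kcal/mol above the complex of the two partners; C4-C2 is 2.31 Å long (bond order 0.29), O1-C6 is 2.06 Å long (0.35).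

Where is the top of the hill? The computed path says that the transition state comes at 55% of the stretch of the path in which the bonds change. And how does that position rank? Judged by how far the bond changes have come, the transition state is central.

How high is it, then? The path's own summit amounts to a 16.7 kcal/mol barrier in electronic energy above the complex of the two partners at B3LYP-D3(BJ)/def2-SVP in the gas phase. On the same geometries, a second treatment of the energy yields a 19.0 kcal/mol barrier in electronic energy above the complex of the two partners at ωB97M-V/def2-TZVP//B3LYP-D3(BJ)/def2-SVP in the gas phase.

You will also want to know when each new bond passes the midpoint of its own change. For the carbon-carbon contact, C4-C2 reaches half of its change at 63% of the stretch of the path in which the bonds change. For the oxygen-carbon contact, O1-C6 reaches half of its change at 59% of that stretch.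

Finally, go on to the product end of the stretch. Keep your eye on the same two distances and on the energy. You find that 97% into the stretch of the path in which the bonds change, the electronic energy at B3LYP-D3(BJ)/def2-SVP in the gas phase stands at 8.7 kcal/mol below the complex of the two partners; C4-C2 is 1.73 Å long (bond order 0.86), O1-C6 is 1.52 Å long (0.90).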